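`C[C@@H](C(=O)C(F)(F)F)[c:8]1[n:6][s:3][c:5](=O)[o:7]1>>C[C@@H](C(=O)C(F)(F)F)[C:8]#[N+:6][S-:3].O=[C:5]=[O:7]`

`COC(OC)[C@H](C)[c:8]1[n:6][s:3][c:5](=O)[o:7]1>>COC(OC)[C@H](C)[C:8]#[N+:6][S-:3].O=[C:5]=[O:7]`

Each of the two reactions drawn here, read from left to right, is a loss of carbon dioxide from a 1,3,4-oxathiazol-2-one to a nitrile sulfide.

Same in the trifluoroacetyl member and the dimethoxymethyl member: a five-membered ring holding one sulfur, one nitrogen, two carbons and one oxygen. Walking round it, C8 is bonded to N6, N6 to S3, S3 to C5, C5 to O7 and O7 back to C8, and C5 also carries a carbonyl oxygen outside the ring. The reacting bonds are common to both as well. C8-O7 breaks and S3-C5 breaks, and no bond forms. As drawn, C8-N6 ends up a triple bond and C5-O7 a double bond. The side chain on C8 starts with one carbon that bears a hydrogen and a methyl group, also common to both. The one group that changes hangs on this carbon: a trifluoroacetyl group in the trifluoroacetyl member, a dimethoxymethyl group in the dimethoxymethyl member. It sits on the carbon next to C8, one atom out from the ring. Each reaction gives two products. One is carbon dioxide, made of C5, O7 and the carbonyl oxygen. The other is the nitrile sulfide, with the side chain still on C8, a formal positive charge on N6 and a formal negative charge on S3.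

All barriers here are electronic energies from one level, B3LYP-D3(BJ)/def2-SVP; no structure is optimised anew in the solvent model: the geometries are the gas-phase ones; which barrier is the lower is said only for gaps over 1.0 kcal/mol; for either member a barrier is the height above the reactant at its lowest located minimum.

In the gas phase the barrier is 34.6 kcal/mol for the trifluoroacetyl member and 31.0 kcal/mol for the dimethoxymethyl member: the two lie 3.6 kcal/mol apart, and the dimethoxymethyl member has the lower barrier.

The barriers in a conductor-like polarizable continuum model of toluene are 33.8 kcal/mol for the trifluoroacetyl member and 30.5 kcal/mol for the dimethoxymethyl member; between the two lies a gap of 3.3 kcal/mol, the dimethoxymethyl member being the lower.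

From the gas phase to the conductor-like model of toluene the trifluoroacetyl member's barrier moves by -0.8 kcal/mol and the dimethoxymethyl member's by -0.5 kcal/mol; the gap, the dimethoxymethyl member's barrier less the trifluoroacetyl member's, goes from -3.6 kcal/mol to -3.3 kcal/mol: a move of 0.3 kcal/mol.

Over 189 counted pairs, made of 157 reactions of this class, a gap moves by 0.3 kcal/mol in the median where a barrier moves by 0.5 kcal/mol (sizes alone), and by 0.6 kcal/mol or less in eight pairs of ten; among the 73 pairs with a called gap in the gas phase the order is the same in the conductor-like model of toluene for 63, the other way round for none and too close to call for 10; the count takes in this pair too.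

Should a further pair of this class come up, the gap in the conductor-like model of toluene is estimated as the gap in the gas phase, plus or minus 0.6 kcal/mol in eight cases of ten; against a gap's 0.3 kcal/mol, a barrier's own median move is 0.5 kcal/mol: more, but not twice as much; how true the continuum model is lies outside these numbers.

This pair's gap moves by 0.3 kcal/mol, within the allowance of 0.6 kcal/mol; the order of the two holds, with the dimethoxymethyl member the lower in the gas phase as in the conductor-like model of toluene.

How often such an estimate holds was counted on some computed cases of the class; for further cases it may hold less often.

The gas-phase barriers are better taken from ωB97M-V/def2-TZVP, which on the same geometries gives 42.0 kcal/mol for the trifluoroacetyl member and 37.4 kcal/mol for the dimethoxymethyl member.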